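`CCOC(C)(C)[C:5]#[CH:9].C[S:6][OH:3]>>CCOC(C)(C)/[CH:5]=[CH:9]/[S@@:6](C)=[O:3]`

`CC(C)(c1cccc(Cl)c1)[C:5]#[CH:9].C[S:6][OH:3]>>CC(C)(c1cccc(Cl)c1)/[CH:5]=[CH:9]/[S@:6](C)=[O:3]`

One class holds both reactions shown: taken from left to right as drawn, either one is a syn addition of a sulfenic acid to an alkyne over five centres, giving the vinyl sulfoxide.

Both the ethoxy member and the 3-chlorophenyl member take the same sulfenic acid on the left-hand side: a sulfur, S6, carrying a methyl group and the oxygen O3, with the hydrogen H3 on that oxygen. Beside it, each left-hand side has a terminal alkyne, with a triple bond between C5 and C9. C9 is the end carbon, and C5 is attached to a carbon bearing two methyl groups. Each right-hand side has one molecule, the vinyl sulfoxide. Two bonds stand there that the left-hand side lacks: C5-H3 and C9-S6. The O3-H3 bond is gone. The link between C5 and C9 is drawn as a double bond on the right-hand side, and the sulfur-oxygen link, single on the left, is drawn double. The one group changed from member to member is an ethoxy group, bound through its own oxygen, in the ethoxy member and a 3-chlorophenyl ring, bound through a ring carbon, in the 3-chlorophenyl member. On both sides of each reaction, this group sits on the dimethyl-bearing carbon. That carbon is next to C5, and its own bonds stay as drawn, which places the changed group one atom further off than the neighbours of C5.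

Either member's reaction energy is a difference between the separate, relaxed molecules of the two sides: right-hand side less left-hand side; gas phase and electronic energy are common to the four reaction energies; reactants and products keep the structures optimised at B3LYP-D3(BJ)/def2-SVP, at whichever level their energy is computed; lower means further towards the negative; at 1.0 kcal/mol or less apart, two reaction energies are too close to call.

Taken at M06-2X/def2-TZVP, the reaction energy is -29.7 kcal/mol in the ethoxy member's case and -28.3 kcal/mol in the 3-chlorophenyl member's: a difference of 1.4 kcal/mol, and the ethoxy member lies lower.

At ωB97M-V/def2-TZVP the ethoxy member shows a reaction energy of -32.3 kcal/mol, the 3-chlorophenyl member one of -31.3 kcal/mol: a difference of 1.0 kcal/mol, too close to call.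

Run the 3-chlorophenyl member's reaction forwards and the ethoxy member's backwards, on paper: the energy of that exchange is the 3-chlorophenyl member's reaction energy less the ethoxy member's.

Between M06-2X/def2-TZVP and ωB97M-V/def2-TZVP the shifts in reaction energy are -2.6 kcal/mol for the ethoxy member, -3.0 kcal/mol for the 3-chlorophenyl member; the difference reads +1.4 kcal/mol at M06-2X/def2-TZVP and +1.0 kcal/mol at ωB97M-V/def2-TZVP and so changes by 0.4 kcal/mol.

For this class the count runs over 217 pairs, which draw on 172 reactions: a reaction energy shifts by 2.9 kcal/mol in the median, a difference by 0.2 kcal/mol (sizes only); eight in ten differences change by 0.6 kcal/mol at most; for the 139 pairs that can be ranked at M06-2X/def2-TZVP, the ranking at ωB97M-V/def2-TZVP is the same in 132, reversed in none and too close to call in 7; this pair is part of that count.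

For one more pair from the class, no correction is applied: the difference at M06-2X/def2-TZVP is taken over at ωB97M-V/def2-TZVP, and eight times out of ten that misses by 0.6 kcal/mol or less; the lower member stays the lower in 132 of 139 pairs that can be ranked; the 0.2 kcal/mol of a difference compares with 2.9 kcal/mol for a reaction energy on its own: at least double; whether either level is right in itself, these counts do not say.

Carried over unchanged, this pair's difference would be off by 0.4 kcal/mol, within the 0.6 kcal/mol allowed; the ranking that can be given at M06-2X/def2-TZVP, with the ethoxy member lower, is too close to call at ωB97M-V/def2-TZVP.

How often such an estimate holds was counted on some computed cases of the class; for further cases it may hold less often.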